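`C[C:2](CO)=[CH2:7].Fc1cc(F)cc([C:9](=[O:5])[O:8][OH:6])c1>>C[C@:2]1(CO)[CH2:7][O:6]1.Fc1cc(F)cc([C:9]([OH:5])=[O:8])c1`

`C[C:2](CO)=[CH2:7].CC(C)[C:9](=[O:5])[O:8][OH:6]>>C[C@:2]1(CO)[CH2:7][O:6]1.CC(C)[C:9]([OH:5])=[O:8]`

Read from left to right, both reactions drawn here are of one class: each is an epoxidation of an alkene by a peracid (the Prilezhaev reaction).

Both reactions share one alkene, an allylic alcohol. C7 is its terminal methylene carbon, joined by a double bond to C2, and C2 carries a methyl group and a hydroxymethyl group. Both peracids also share one reacting function: the carbonyl carbon C9 bears the carbonyl oxygen O5 and the peroxy oxygen O8, O8 is bonded to O6, and O6 bears the acidic hydrogen H6. The bond changes are the same in both reactions. O6 passes to the alkene: C7-O6 and C2-O6 form, and O6-O8 breaks. H6 passes from O6 to O5: O6-H6 breaks and H6-O5 forms. C7-C2 drops to a single bond, C9-O5 drops to a single bond, and O8-C9 rises to a double bond. One group differs. In the 3,5-difluorophenyl member, C9 carries a benzene ring with two fluorine atoms; in the isopropyl member, C9 carries a carbon bearing two methyl groups. This group stands on C9, next to O5 and O8, and O8 stands between C9 and O6. One product of each reaction is an epoxide, a three-membered ring of two carbons and one oxygen, with the methyl and hydroxymethyl groups on one ring carbon. The other product is a carboxylic acid with the varied group on C9, the former H6 on O5, and O8 as its carbonyl oxygen.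

All barriers here are electronic energies from one level, B3LYP-D3(BJ)/def2-SVP; either member's barrier starts from the separated molecules; no structure is optimised anew in the solvent model: the geometries are the gas-phase ones; a gap is called only where it is larger than 1.0 kcal/mol.

The barriers in the gas phase are 5.0 kcal/mol for the 3,5-difluorophenyl member and 6.6 kcal/mol for the isopropyl member; between the two lies a gap of 1.6 kcal/mol, the 3,5-difluorophenyl member being the lower.

The 3,5-difluorophenyl member comes to a barrier of 5.3 kcal/mol in a conductor-like polarizable continuum model of toluene, the isopropyl member to one of 6.8 kcal/mol; the gap is 1.5 kcal/mol, and the lower barrier is the 3,5-difluorophenyl member's.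

With the change of medium the 3,5-difluorophenyl member's barrier moves by +0.3 kcal/mol and the isopropyl member's by +0.2 kcal/mol; the gap, the isopropyl member's barrier less the 3,5-difluorophenyl member's, goes from +1.6 kcal/mol to +1.5 kcal/mol: a move of 0.1 kcal/mol.

Among 549 counted pairs that 402 reactions of the class form, by size, the median move is 0.8 kcal/mol for a barrier and 0.3 kcal/mol for a gap, and eight gaps of ten move by 0.7 kcal/mol or less; where the gap is called in the gas phase, in 388 pairs, the order holds in the conductor-like model of toluene in 357, turns in none and is too close to call in 31; the count takes in this pair too.

Where a further pair of the class comes in, take the gap in the gas phase as the estimate of the gap in the conductor-like model of toluene, usually to within 0.7 kcal/mol; the barriers themselves move at least twice as far: 0.8 kcal/mol in the median against 0.3 kcal/mol; how true the continuum model is lies outside these numbers.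

Worked on this pair: a move of 0.1 kcal/mol, within the allowance of 0.7 kcal/mol; the order of the two holds, with the 3,5-difluorophenyl member the lower in the gas phase as in the conductor-like model of toluene.

How often such an estimate holds was counted on some computed cases of the class; for further cases it may hold less often.

On the same geometries the more reliable ωB97M-V/def2-TZVP gives gas-phase barriers of 17.5 kcal/mol for the 3,5-difluorophenyl member and 20.1 kcal/mol for the isopropyl member.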